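We begin at the reactant end of the path, with the whole step written out on the board: `C[C@:1]1([CH:8]=O)[CH:5]=[CH:4][CH:3]=[C:7]1c1ccoc1>>C[C:1]1=[C:7](c2ccoc2)[CH:3]=[CH:4][C@@H:5]1[CH:8]=O`. Let us read the left-hand structure atom by atom. The ring has five members: C1, C5, C4, C3 and C7. C1 is its one saturated carbon, and it carries a methyl group and the formyl carbon C8. C5 and C7 are the two ring neighbours of C1. C5 and C4 share a ring double bond, C3 and C7 share the other, and C7 bears a furan ring.

Now the right-hand structure. Both sides hold the same atoms, so the step is a rearrangement of one molecule. The ring still has five members, the same five carbons. C8 stands on C5, and C5 keeps its hydrogen. C1 keeps its methyl group, C7 keeps the furan ring, and C8 keeps its oxygen and its hydrogen. One bond forms, C8-C5, and one breaks, C8-C1. Around the ring, C1-C7 rises to a double bond and C4-C3 rises to a double bond. C5-C4 drops to a single bond, and so does C3-C7.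

The step drawn here, read from left to right, is a [1,5]-sigmatropic shift of an acyl group around a cyclopentadiene ring.

So the formyl carbon has to get from C1 to C5, its neighbour in the ring. We fix our terms for the numbers. Energies are given in electronic energy at B3LYP-D3(BJ)/def2-SVP in the gas phase, unless something else is named, and a barrier is counted from the minimum at the reactant end of the path. Bond orders are Wiberg bond orders in the IAO basis.

Our eyes go to the two bonds at C8: at 1% of the stretch of the path in which the bonds change the electronic energy at B3LYP-D3(BJ)/def2-SVP in the gas phase is 3.5 kcal/mol above the minimum at the reactant end of the path, with C8-C5 at 2.24 Å (bond order 0.09), C8-C1 at 1.57 Å (0.87).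

Where on this stretch does the transition state lie? The transition state lies at 43% of the stretch of the path in which the bonds change. How high does it stand? The calculation finds a barrier in electronic energy above the minimum at the reactant end of the path at B3LYP-D3(BJ)/def2-SVP in the gas phase that comes to 15.5 kcal/mol; beside it stands a barrier in electronic energy above the minimum at the reactant end of the path at ωB97M-V/def2-TZVP//B3LYP-D3(BJ)/def2-SVP in the gas phase that comes to 15.9 kcal/mol.

Do C8-C5 and C8-C1 change one after the other, or side by side? Along the path C8-C1 and C8-C5 change together. And at the transition state, which of the two has come further? At the transition state, C8-C1 and C8-C5 are about equally far along.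

We stay with C8, C1 and C5 for the next look: at 99% of the stretch of the path in which the bonds change the electronic energy at B3LYP-D3(BJ)/def2-SVP in the gas phase is 3.9 kcal/mol above the minimum at the reactant end of the path, with C8-C5 at 1.56 Å (bond order 0.89), C8-C1 at 2.26 Å (0.09). The point at 99% of that stretch is not the path's end: its energy stands 3.2 kcal/mol above the minimum at the product end of the path. The calculation gives a 0.7 kcal/mol reaction energy in electronic energy between the minima at the two ends of the path at B3LYP-D3(BJ)/def2-SVP in the gas phase.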